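Two bonds have to be made in `Clc1ccc([C:2]#[N+:6][S-:4])cc1.C[C:3]#[C:7]C(F)(F)F>>C[c:3]1[c:2](-c2ccc(Cl)cc2)[n:6][s:4][c:7]1C(F)(F)F`: C2-C3 and S4-C7. No bond has to be broken outright: C2-N6 and C3-C7, both drawn as triple bonds on the left, end up as bonds of the new ring. C2 carries the chlorophenyl group, C3 the methyl group and C7 the trifluoromethyl group. On the left N6 bears the formal plus charge and S4 the formal minus charge, and on the right both are neutral. The ring in the product has five members.

The step drawn here, read from left to right, is a 1,3-dipolar cycloaddition of a nitrile sulfide to an alkyne.

A synthetic chemist planning this ring has plain questions for the calculation. How high is the barrier for this step? How far does that figure differ from one level to the next? And what does the reaction energy come to at each level? The saddle point and the minima on both sides were optimised at B3LYP-D3(BJ)/def2-SVP, and each of the other levels is a single point on those geometries. Energies are given in electronic energy at B3LYP-D3(BJ)/def2-SVP in the gas phase, unless something else is named, and a barrier is counted from the separated molecules.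

Take the shifts in turn, beginning with the level that differs from the geometry's own in basis set alone. In electronic energy in the gas phase, the change from B3LYP-D3(BJ)/def2-SVP to B3LYP-D3(BJ)/def2-TZVP//B3LYP-D3(BJ)/def2-SVP raises the barrier, counted from the separated molecules, by 2.5 kcal/mol. Next comes the level that keeps the basis set and differs in the density functional. In electronic energy in the gas phase, the change from B3LYP-D3(BJ)/def2-SVP to PBE0-D3(BJ)/def2-SVP//B3LYP-D3(BJ)/def2-SVP moves the barrier, counted from the separated molecules, by 0.5 kcal/mol, which counts as about the same. Two levels remain, and each differs from the geometry's own level in both density functional and basis set. In electronic energy in the gas phase, the change from B3LYP-D3(BJ)/def2-SVP to M06-2X/6-31G(d)//B3LYP-D3(BJ)/def2-SVP raises the barrier, counted from the separated molecules, by 3.7 kcal/mol. Then, for the last one, in electronic energy in the gas phase, the change from B3LYP-D3(BJ)/def2-SVP to ωB97M-V/def2-TZVP//B3LYP-D3(BJ)/def2-SVP raises the barrier, counted from the separated molecules, by 3.2 kcal/mol.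

Now the barriers themselves, in the same order. The starting figure for this saddle point is a barrier of 7.9 kcal/mol in electronic energy above the separated molecules at B3LYP-D3(BJ)/def2-SVP in the gas phase. The first single point gives a barrier of 10.4 kcal/mol in electronic energy above the separated molecules at B3LYP-D3(BJ)/def2-TZVP//B3LYP-D3(BJ)/def2-SVP in the gas phase. The second brings a barrier of 7.4 kcal/mol in electronic energy above the separated molecules at PBE0-D3(BJ)/def2-SVP//B3LYP-D3(BJ)/def2-SVP in the gas phase. The third comes to a barrier of 11.6 kcal/mol in electronic energy above the separated molecules at M06-2X/6-31G(d)//B3LYP-D3(BJ)/def2-SVP in the gas phase. The fourth stands at a barrier of 11.0 kcal/mol in electronic energy above the separated molecules at ωB97M-V/def2-TZVP//B3LYP-D3(BJ)/def2-SVP in the gas phase.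

The reaction energies remain, again in that order. The step starts with a -78.1 kcal/mol reaction energy in electronic energy between the separate, relaxed molecules of the two sides at B3LYP-D3(BJ)/def2-SVP in the gas phase. The first single point has a -75.1 kcal/mol reaction energy in electronic energy between the separate, relaxed molecules of the two sides at B3LYP-D3(BJ)/def2-TZVP//B3LYP-D3(BJ)/def2-SVP in the gas phase. The second has a -88.3 kcal/mol reaction energy in electronic energy between the separate, relaxed molecules of the two sides at PBE0-D3(BJ)/def2-SVP//B3LYP-D3(BJ)/def2-SVP in the gas phase. The third assigns the step a -82.2 kcal/mol reaction energy in electronic energy between the separate, relaxed molecules of the two sides at M06-2X/6-31G(d)//B3LYP-D3(BJ)/def2-SVP in the gas phase. The fourth assigns it a -85.9 kcal/mol reaction energy in electronic energy between the separate, relaxed molecules of the two sides at ωB97M-V/def2-TZVP//B3LYP-D3(BJ)/def2-SVP in the gas phase.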